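Let us start with what is drawn. The diene `COC(=O)[C:5]1=[CH:1]C[CH:2]=[CH:4]1` is a five-membered carbocycle, and its ester group sits on C5, next to C1. In the aldehyde `[O:6]=[CH:7]C(F)(F)F` the trifluoromethyl group sits on C7, which is double-bonded to O6. Two bonds form: C2-C7 closes and C1-O6 closes. C4-C5 rises to a double bond, while C2-C4, C5-C1 and C7-O6 each drop to a single bond. The reacting atoms form a ring of six atoms at the saddle point, and the approach is exo.

What would we expect for the height? The forecaster reasoned that both partners are electron-poor, so that the orbital match should be weaker than in a plain carbocyclic case and should push the barrier up. It thought that a very reactive carbonyl partner and a diene locked in its reactive geometry should pull the other way. For the reaction energy, the forecaster argued that a strong carbonyl pi bond is given up, and that the release of energy should therefore stay below that of an all-carbon cycloaddition. It reasoned that the ester group would keep its conjugation with an alkene.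

Now we need a convention: barriers are counted from the separated molecules; unless something else is named they are given in electronic energy, in the gas phase, at ωB97M-V/def2-TZVP//B3LYP-D3(BJ)/def2-SVP. For this saddle point we get a 12.6 kcal/mol barrier in electronic energy above the separated molecules at ωB97M-V/def2-TZVP//B3LYP-D3(BJ)/def2-SVP in the gas phase. On the height, the blind forecast of 17.0 kcal/mol for the barrier in electronic energy above the separated molecules at ωB97M-V/def2-TZVP//B3LYP-D3(BJ)/def2-SVP in the gas phase lies 4.4 kcal/mol over the calculated value. The two sides are linked by a reaction energy in electronic energy between the separate, relaxed molecules of the two sides at ωB97M-V/def2-TZVP//B3LYP-D3(BJ)/def2-SVP in the gas phase that comes to -20.6 kcal/mol. The blind forecast of -14.0 kcal/mol for the reaction energy in electronic energy between the separate, relaxed molecules of the two sides at ωB97M-V/def2-TZVP//B3LYP-D3(BJ)/def2-SVP in the gas phase lies 6.6 kcal/mol over the calculated value.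

The same saddle point carries other numbers. Zero-point energy is the vibrational energy that a molecule keeps even in its lowest vibrational state. With that term, going from electronic energy to electronic energy with zero-point energy at B3LYP-D3(BJ)/def2-SVP in the gas phase raises the barrier, counted from the separated molecules, by 2.2 kcal/mol. Next on the board is a 13.9 kcal/mol barrier in enthalpy above the separated molecules at ωB97M-V/def2-TZVP//B3LYP-D3(BJ)/def2-SVP in the gas phase. Moving on to free energy, we write a 28.4 kcal/mol barrier in free energy (harmonic, 1 atm) above the separated molecules at ωB97M-V/def2-TZVP//B3LYP-D3(BJ)/def2-SVP in the gas phase. With the low modes treated differently, the calculation gives a 29.1 kcal/mol barrier in free energy (low modes after Grimme, 1 atm) above the separated molecules at ωB97M-V/def2-TZVP//B3LYP-D3(BJ)/def2-SVP in the gas phase. Changing the standard state of the harmonic value leaves us with a 26.5 kcal/mol barrier in free energy (harmonic, 1 M) above the separated molecules at ωB97M-V/def2-TZVP//B3LYP-D3(BJ)/def2-SVP in the gas phase.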